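Look first at what sits on the reacting atoms of `C1CC([C:7]([O:6][CH2:2][CH:9]=[CH2:4])=[CH2:8])C1`. C7 carries a cyclobutyl ring, the oxygen O6 and the methylene end C8. On the other side of O6 hangs an allyl group without any substituent, running over C2 and C9 to C4. What must happen to reach `C1CC([C:7](=[O:6])[CH2:8][CH2:4][CH:9]=[CH2:2])C1`? C8-C4 forms and O6-C2 breaks. C7-O6 rises to a double bond and C2-C9 rises to a double bond. C8-C7 drops to a single bond and C9-C4 drops to a single bond. At the transition state the reacting atoms form a ring of six atoms, and its shape is a boat.

How high would you put the climb with only these drawings at hand? The forecaster reasoned that the cyclobutyl group stands on a carbon that neither makes nor loses a bond, so that its influence on the barrier should be slight. With nothing on the allyl part, it expected the system to behave like the unsubstituted parent. The forecaster argued that a boat should suffer from eclipsing along the two changing bonds and from a contact across the ring, and that it should therefore lie above a chair. For the reaction energy, the forecaster thought that trading the ether linkage and an alkene for a carbonyl group and a carbon-carbon single bond should release energy. It reasoned that a ketone should be somewhat better off than an aldehyde, while the product's alkene would give a little back.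

Before you take down any energy, fix the convention: unless something else is named, an energy here is an electronic energy at ωB97M-V/def2-TZVP on geometries from B3LYP-D3(BJ)/def2-SVP in the gas phase, and a barrier is counted from the reactant at its lowest located minimum. For this boat the saddle point comes with a barrier of 37.6 kcal/mol in electronic energy above the reactant at its lowest located minimum at ωB97M-V/def2-TZVP//B3LYP-D3(BJ)/def2-SVP in the gas phase. On the height of the climb: the blind forecast of 32.0 kcal/mol for the barrier in electronic energy above the reactant at its lowest located minimum at ωB97M-V/def2-TZVP//B3LYP-D3(BJ)/def2-SVP in the gas phase lies 5.6 kcal/mol under the calculated value. The blind forecast of -21.0 kcal/mol for the reaction energy in electronic energy between the separate, relaxed molecules of the two sides at ωB97M-V/def2-TZVP//B3LYP-D3(BJ)/def2-SVP in the gas phase lies 0.6 kcal/mol under the calculated value and counts as a hit.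

From where do you count? The same saddle point also has a barrier of 36.5 kcal/mol in electronic energy above the minimum at the reactant end of the path at ωB97M-V/def2-TZVP//B3LYP-D3(BJ)/def2-SVP in the gas phase.

And what if you keep the geometries and change the level alone? Here with the saddle point and the minima on both sides kept as optimised at B3LYP-D3(BJ)/def2-SVP, the barrier in electronic energy above the reactant at its lowest located minimum in the gas phase comes to 32.1 kcal/mol at B3LYP-D3(BJ)/def2-SVP, 34.5 kcal/mol at B3LYP/6-31G(d), 33.6 kcal/mol at PBE0-D3(BJ)/def2-TZVP, 38.6 kcal/mol at ωB97X-D/def2-SVP and 37.6 kcal/mol at ωB97M-V/def2-TZVP. Against the geometry's own level, going from B3LYP-D3(BJ)/def2-SVP to B3LYP/6-31G(d)//B3LYP-D3(BJ)/def2-SVP, in electronic energy in the gas phase, raises the barrier, counted from the reactant at its lowest located minimum, by 2.5 kcal/mol. Likewise, going from B3LYP-D3(BJ)/def2-SVP to PBE0-D3(BJ)/def2-TZVP//B3LYP-D3(BJ)/def2-SVP, in electronic energy in the gas phase, raises the barrier, counted from the reactant at its lowest located minimum, by 1.6 kcal/mol. Finally, going from B3LYP-D3(BJ)/def2-SVP to ωB97X-D/def2-SVP//B3LYP-D3(BJ)/def2-SVP, in electronic energy in the gas phase, raises the barrier, counted from the reactant at its lowest located minimum, by 6.5 kcal/mol.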